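Which groups sit at the reacting atoms of `CNC(=O)[CH2:9][CH2:1][O:5][C:2](SC)=[S:6]`? C9 bears the methylamide group through its carbonyl carbon and holds H9. C1 is a methylene carbon joined to C9 and to O5. O5 links C1 to C2, and C2 bears the methylthio group and a double bond to S6.

What does the step make of this molecule? The reaction as drawn is `CNC(=O)[CH2:9][CH2:1][O:5][C:2](SC)=[S:6]>>CNC(=O)[CH:9]=[CH2:1].CS[C:2](=[O:5])[SH:6]`. The step drawn here, read from left to right, is a Chugaev elimination.

Which molecules stand on the product side? There are two. One is `[CH2:1]=[CH:9]C(=O)NC`, an unsaturated amide with the methylamide group on C9 and a methylene end at C1. The other is `CS[C:2](=[O:5])[SH:6]`, in which C2 carries the methylthio group, a double bond to O5, and S6, which bears the former H9.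

Which bonds are new and which are gone? H9 passes from C9 to S6: H9-C9 breaks and H9-S6 forms. C1-O5 breaks. C9-C1 rises to a double bond, O5-C2 rises to a double bond, and C2-S6 drops to a single bond.

Which atoms make up the ring of the transition state? H9, C9, C1, O5, C2 and S6 form a ring of six atoms.

Reaction energies are differences between the separate, relaxed molecules of the two sides; the geometries come from B3LYP-D3(BJ)/def2-SVP and stay the same at both levels; the comparison is of electronic energies in the gas phase. From B3LYP-D3(BJ)/def2-SVP to B3LYP-D3(BJ)/def2-TZVP this step's reaction energy goes from 16.6 kcal/mol to 10.6 kcal/mol; the shift is -6.0 kcal/mol. For this class (148 counted steps), the shift has a median of -5.9 kcal/mol, eight of ten from -7.3 kcal/mol to -5.0 kcal/mol; among those counted, this step lies inside that span. On a further step of the class, take 5.9 kcal/mol off the value at B3LYP-D3(BJ)/def2-SVP, and the result estimates that step's reaction energy at B3LYP-D3(BJ)/def2-TZVP, usually to within 1.4 kcal/mol, that span's farthest reach from its median; such a margin covers the move from one level to the other and says nothing of the error left at the second. Worked on this step, 16.6 kcal/mol less 5.9 kcal/mol makes 10.7 kcal/mol; the calculation at B3LYP-D3(BJ)/def2-TZVP has 10.6 kcal/mol, a gap of 0.1 kcal/mol, inside the margin.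

How often such an estimate holds was counted on some computed cases of the class; for further cases it may hold less often.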